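Take the structures as drawn and read the groups before you think about any energy. Here is the ethyl member: `CC[C@@H]1[C@@H](C=O)[C@H:3]2[N:1]=[N:7][C@:6]1(C)[N:8]=[N:2]2>>CC[C@@H]1[C@@H](C=O)[CH:3]=[N:1][N:7]=[C:6]1C.[N:2]#[N:8]`. Here is the reactant of the methoxy member: `CO[C@@H]1[C@@H](C=O)[C@H:3]2[N:1]=[N:7][C@:6]1(C)[N:8]=[N:2]2`. What sits on the atoms that lose a bond? C6 carries a methyl group and C3 carries a hydrogen, in both members. The ring carbon next to C3 carries a formyl group, again in both. The one change stands on the ring carbon next to C6: ethyl in one member, methoxy in the other. That group sits on no atom that gains or loses a bond, but it is a direct neighbour of one.

What happens to the reacting atoms? C6-N8 breaks and N2-C3 breaks, and N2 leaves with N8 as dinitrogen. C3-N1 rises to a double bond, C6-N7 rises to a double bond, N2-N8 rises to a triple bond, and N1-N7 drops to a single bond. The organic product, `CC[C@H]1C(C)=NN=C[C@@H]1C=O`, keeps a six-membered ring.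

What would you expect from that neighbour of C6? The forecaster reasoned that ethyl would press on C6 in the reactant. It expected that pressure to ease as C6 flattens toward a planar carbon. The forecaster argued that methoxy would pull electron density through the ring bonds. A withdrawing neighbour should then disfavour the transition state as C6 grows electron-deficient. The forecaster concluded that the ethyl member would have the lower barrier and guessed a size for the gap.

First, the energies: unless something else is named, an energy here is an electronic energy at ωB97M-V/def2-TZVP on geometries from B3LYP-D3(BJ)/def2-SVP in the gas phase, and a barrier is counted from the reactant at its lowest located minimum. The blind forecast that the ethyl member would have the lower barrier does not hold: the barrier in electronic energy above the reactant at its lowest located minimum at ωB97M-V/def2-TZVP//B3LYP-D3(BJ)/def2-SVP in the gas phase for the methoxy member, 11.4 kcal/mol, is lower than that for the ethyl member, 12.7 kcal/mol. On the size of the gap, the blind forecast of 1.3 kcal/mol for the gap by which the ethyl member would lie below the other, both barriers taken in electronic energy above the reactant at its lowest located minimum at ωB97M-V/def2-TZVP//B3LYP-D3(BJ)/def2-SVP in the gas phase, came out 2.6 kcal/mol too large. Between the two members, the barrier in electronic energy above the reactant at its lowest located minimum at ωB97M-V/def2-TZVP//B3LYP-D3(BJ)/def2-SVP in the gas phase of the methoxy member lies 1.3 kcal/mol below that of the ethyl member.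

Now to the transition states. By bond order is meant the Wiberg bond order in the IAO basis, by charge the IAO charge, at B3LYP-D3(BJ)/def2-SVP. Start with C6-N8, the bond at the atom beside the changed group, then take N2-C3, the other bond that breaks. At the transition state of the ethyl member, C6-N8 and N2-C3 are about equally far along, and C6-N8 and N2-C3 are about equally far along at the transition state of the methoxy member. Where on the path does each saddle point stand? The transition state is central in both members. And the four atoms of the two breaking bonds, with their charges? The two members are about the same in the share of its change in bond order that C6-N8 has made, the share of its change in bond order that N2-C3 has made, the charge on C6, the charge on N8, the charge on N2 and the charge on C3, all at the transition state.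

Where does the step end? The reaction energy in electronic energy between the separate, relaxed molecules of the two sides at ωB97M-V/def2-TZVP//B3LYP-D3(BJ)/def2-SVP in the gas phase for the ethyl member, -35.8 kcal/mol, and that for the methoxy member, -35.3 kcal/mol, are about the same.

And how far does the difference in barrier hang on the method? The barrier in electronic energy above the reactant at its lowest located minimum at B3LYP-D3(BJ)/def2-SVP in the gas phase for the ethyl member, 9.7 kcal/mol, is higher than that for the methoxy member, 8.5 kcal/mol.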